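Which groups sit on the reacting atoms of `Br[C:7]1=[CH:10][C:3](=[O:8])[C:6](=[O:1])[O:4]1>>Br[C:7]([CH:10]=[C:3]=[O:8])=[O:4].[C-:6]#[O+:1]`? On the left stands `[O:8]=[C:3]1[CH:10]=[C:7](Br)[O:4][C:6]1=[O:1]`, a five-membered ring that runs O4, C7, C10, C3, C6 and back to O4. C7 bears a bromine atom and is joined to C10 by a double bond. C10 bears one hydrogen. C3 and C6 are neighbouring carbonyl carbons, C3 with its oxygen O8 and C6 with its oxygen O1. The ring oxygen O4 links C6 to C7, and every atom of the ring takes part in the change.

The step drawn here, read from left to right, is a loss of carbon monoxide from a furan-2,3-dione to an alpha-oxoketene.

Which bonds break? There are two, O4-C6 and C6-C3, and both end at C6. Once they are gone, C6 has lost both of its ring neighbours and the ring is open. One molecule stands on the left of the arrow and two stand on the right. The drawn structures mark no new link between atoms that were apart.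

What becomes of C6? It departs with O1 as `[C-:6]#[O+:1]`. The C6-O1 link is a double bond on the left and a triple bond on the right, where the structure carries a formal negative charge on C6 and a formal positive charge on O1.

What becomes of the other five ring and carbonyl atoms? They remain as the open chain `[O:8]=[C:3]=[CH:10][C:7](=[O:4])Br`, which runs O4, C7, C10, C3, O8. O4 now has C7 as its only neighbour, and O4-C7 rises to a double bond. C10-C7 drops to a single bond, and C3-C10 rises to a double bond.

What stands at the ends of that chain? C7 still bears its bromine atom and is now a carbonyl carbon at one end. C10 still bears its hydrogen. C3 has lost its link to C6 and carries two double bonds, one to C10 and one to O8, with O8 at the other end.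

The path was followed from the saddle point down to both ends. Where on it does the saddle point of this step lie?

A bond's progress is the share made of its change in Wiberg bond order from end to end of the path; the energies, electronic, in the gas phase, at B3LYP-D3(BJ)/def2-SVP, count from the minimum at the reactant end of the path. This step's barrier is 17.2 kcal/mol and its reaction energy +4.7 kcal/mol. The saddle point has O4-C6 at 2.14 Å (bond order 0.19) and C6-C3 at 1.90 Å (bond order 0.49). 62%: so far, on the mean, the two breaking bonds have come at the saddle point; over 158 steps of the class, computed alike, the median is 69%, and the middle eight tenths run from 65% to 74%: this step lies under the lower end of that span. Up to a reaction energy of +18.8 kcal/mol, their median, these steps make up the less uphill half, with saddle points at a median of 67%; the other half at 72%: in this class the bonds have come less far at the saddle points of the less uphill steps; this step is of the less uphill half. Its class beside two others computed alike, in the order of their median reaction energies; each gives that median and the median of how far the bonds have come at the saddle points: a 1,3-dipolar cycloaddition of a nitrile ylide to an alkene, 166 steps: -61.9 kcal/mol, 23%; a transfer of two hydrogens from an amine borane to a carbonyl group, 97 steps: -15.3 kcal/mol, 38%; this step's class, 158 steps: +18.8 kcal/mol, 69%. Over the steps of this step's class the bond in O4-C6's place is the further along at the saddle point in 78 of every 100, the one in C6-C3's place in 0; in 22 the two are level or no call can be made; in this step O4-C6 is the further along. A next step of this step's class has 5 points to allow for around the class's median: eight of ten or more of its steps keep within that; less far the less uphill that next step is. At the more reliable ωB97M-V/def2-TZVP the median reaction energy for the 1,3-dipolar cycloaddition of a nitrile ylide to an alkene would be about -70 kcal/mol in place of -61.9 kcal/mol.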